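Where does the saddle point of this step stand between its two ends, and what does crossing it cost: `CC(C)CC(C)(C)[S@H+:6][SiH2-:9]>>CC(C)CC(C)(C)[S:6][SiH3:9]`? As drawn, from left to right, this step is a shift of a hydrogen from sulfur to silicon in the Lewis adduct of a silylene with a single thiol molecule, the second half of the insertion into the S-H bond, computed in the gas phase.

Start with the left-hand structure. S6 carries three things: the tertiary carbon of the alkyl group, H6 and Si9. That carbon bears two methyl groups and an isobutyl chain. S6 has a formal positive charge, Si9 has a formal negative charge, and Si9 holds two hydrogens of its own. On the right both formal charges are gone, and Si9 holds three hydrogens.

So what has to change? S6-H6 breaks and Si9-H6 forms. The link between Si9 and S6 is drawn single on both sides, so H6 travels between two atoms that stay bonded to each other. The alkyl group sits on S6, next to the reacting atoms, and takes no part in the drawn change.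

That leaves you with three questions. Do the computed charges carry the signs of the drawing? Which stretch carries the motion at the saddle point? Has either bond run on past the other there?

Take the charges. By bond order is meant the Wiberg bond order in the IAO basis, by charge the IAO charge, at B3LYP-D3(BJ)/def2-SVP. In the reactant you find Si9 with a charge of -0.08 e at the reactant end of the path and S6 with a charge of 0.18 e. Now set beside them the saddle point, with Si9 with a charge of 0.16 e at the transition state and S6 with a charge of -0.07 e.

What does the motion look like there? The optimised structure has a single imaginary frequency of 916i cm-1. And which stretch carries it? Of the stretching of the two forming and breaking bonds in the imaginary mode, S6-H6 makes up 69%.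

Next, the geometry. The saddle point has lengths of 1.64 Å for Si9-H6 and 1.64 Å for S6-H6 at the transition state. For scale, take the two ends of the path, with S6-H6 measuring 1.35 Å at the reactant end of the path and Si9-H6 measuring 1.49 Å at the product end of the path.

How far has each bond come? The saddle point carries Si9-H6 with a bond order of 0.55 at the transition state, S6-H6 with a bond order of 0.42 and Si9-S6 with a bond order of 0.80. In terms of progress, Si9-H6 has covered 59% of the way to its product bond order, and S6-H6 has covered 58% of the way to its product bond order. Si9-H6 and S6-H6 are about equally far along at the transition state. So where does it stand? The saddle point is central, and the path has a single stage.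

Now for the cost. The setting, unless another is named: electronic energy, ωB97M-V/def2-TZVP//B3LYP-D3(BJ)/def2-SVP, the gas phase, with a barrier measured from the minimum at the reactant end of the path. Crossing the saddle point takes a barrier of 21.7 kcal/mol at ωB97M-V/def2-TZVP//B3LYP-D3(BJ)/def2-SVP in the gas phase, in electronic energy, above the minimum at the reactant end of the path.

And where does the step end? It closes with a reaction energy of -42.9 kcal/mol at ωB97M-V/def2-TZVP//B3LYP-D3(BJ)/def2-SVP in the gas phase, in electronic energy, between the minima at the two ends of the path.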